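Start with what sits on and next to the reacting atoms in this reaction: `CCC(=O)[C@H:1]1[C:4](=O)[O:3][C:9]1=C(C)C>>CCC(=O)[CH:1]=[C:4]=O.CC(C)=[C:9]=[O:3]`. The step drawn here, read from left to right, is a [2+2] cycloreversion of a 4-alkylidene beta-lactone to two ketenes. What do you find on C1? It carries a hydrogen and a propanoyl group, and it is the stereocentre of the drawing. And on C9? Outside the ring, C9 has a double bond to a carbon bearing two methyl groups. C4 is the carbonyl carbon of the ring, and O3 is the ring oxygen, joined to C4 and C9. How large is the ring? It has four atoms: C1, C4, O3 and C9. Now look at the product side, where you meet two molecules. One is `CCC(=O)[CH:1]=[C:4]=O`, the ketene built on C1 and C4, with the hydrogen and the propanoyl group on C1, which is no stereocentre here. The other is `CC(C)=[C:9]=[O:3]`, dimethylketene, in which O3 is the oxygen on C9. Which bonds are gone? C1-C9 breaks, and C4-O3 breaks. What becomes of the remaining ring bonds? C1-C4 rises to a double bond, and O3-C9 rises to a double bond. The energies are electronic, in the gas phase; each reaction energy is taken between the separate, relaxed molecules of the two sides; the geometries come from B3LYP-D3(BJ)/def2-SVP and stay the same at both levels. From B3LYP/def2-SVP to B3LYP-D3(BJ)/def2-SVP this step's reaction energy goes from 19.9 kcal/mol to 25.8 kcal/mol: a shift of +5.9 kcal/mol. In this class, with 54 steps counted, shifts run from +3.2 kcal/mol to +5.5 kcal/mol in eight cases of ten, with a median of +3.9 kcal/mol; this step is among those counted and lies over that span. Given a further step of the class, add 3.9 kcal/mol to the value at B3LYP/def2-SVP, and the result estimates that step's reaction energy at B3LYP-D3(BJ)/def2-SVP, give or take 1.6 kcal/mol, as far as that span reaches from the median; what the margin covers is the shift's spread among the counted steps, not the error of either level. On this step: 19.9 kcal/mol plus 3.9 kcal/mol gives 23.8 kcal/mol, against 25.8 kcal/mol at B3LYP-D3(BJ)/def2-SVP, a gap of 2.0 kcal/mol, outside the margin.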